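What could the forecaster see, and what could it not? It had the structures, the bonds that change, the level and the medium; it had no number of the calculation. The step in question is `C[C@:4](c1ccc(O)cc1)([CH2:5][CH:2]=[CH2:1])[CH:8]=[CH2:6]>>C/[C:4](c1ccc(O)cc1)=[CH:8]/[CH2:6][CH2:1][CH:2]=[CH2:5]`.

As drawn, from left to right, this step is a Cope rearrangement.

What can anyone read off the drawing? C4 carries a methyl group, a para-hydroxyphenyl group, the vinyl unit C8 and C6, and the allyl chain C5, C2 and C1. C5-C4 breaks and C1-C6 forms. C2-C5 rises to a double bond, and so does C4-C8, while C1-C2 and C8-C6 each drop to a single bond. The path to judge is the boat one: at the saddle point the six atoms of the ring lie roughly as in the boat form of cyclohexane.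

The forecaster reasoned that the boat would pay for eclipsing of the two allyl halves and for repulsion between C2 and C8. It judged that this cost would set the height of the barrier. The forecaster reasoned that the aryl and methyl groups on C4 would stabilise radical-like character at that carbon. It expected a bis-allyl-like saddle point, with the breaking C5-C4 well stretched and the forming C1-C6 still long. The forecaster expected the forming bond to stay a little longer than the breaking one. It reasoned that the stretching of the one should about balance the shortening of the other, and it concluded that the transition state would lie about midway between reactant and product.

What has to be settled before any height means something? The route itself. The path runs in one stage, and its saddle point has a single imaginary frequency of 431i cm-1. What moves in that mode? Of the stretching of the two forming and breaking bonds in the imaginary mode, C1-C6 makes up 52%, and of the stretching of the two forming and breaking bonds in the imaginary mode, C5-C4 makes up 48%.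

Energies need a frame: the setting, unless another is named: free energy (harmonic, 1 M), ωB97M-V/def2-TZVP//B3LYP-D3(BJ)/def2-SVP, the gas phase, with a barrier measured from the reactant at its lowest located minimum. What separates the two ends of the step? The calculation gives a reaction energy of -4.2 kcal/mol between the reactant and the product, each at its lowest located minimum, in free energy (harmonic, 1 M) at ωB97M-V/def2-TZVP//B3LYP-D3(BJ)/def2-SVP in the gas phase. And how high is the climb? It comes out as a barrier of 46.2 kcal/mol above the reactant at its lowest located minimum, in free energy (harmonic, 1 M) at ωB97M-V/def2-TZVP//B3LYP-D3(BJ)/def2-SVP in the gas phase. The blind forecast of 35.0 kcal/mol for the barrier in free energy (harmonic, 1 M) above the reactant at its lowest located minimum at ωB97M-V/def2-TZVP//B3LYP-D3(BJ)/def2-SVP in the gas phase proved 11.2 kcal/mol too low.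

Where do the reacting carbons stand at the top? For the bond that forms, the product has C1-C6 measuring 1.55 Å at the product end of the path, and the saddle point has C1-C6 measuring 2.34 Å at the transition state. The forecast of 2.35 Å for C1-C6 proved 0.01 Å too long, which counts as a hit. For the bond that breaks, next comes C5-C4 measuring 1.56 Å at the reactant end of the path, then C5-C4 measuring 2.31 Å at the transition state. The forecast of 2.30 Å for C5-C4 proved 0.01 Å too short, which counts as a hit.

A distance alone leaves a sceptic asking how much bonding remains across each gap. Here charges are IAO charges and bond orders are Wiberg bond orders in the IAO basis, at B3LYP-D3(BJ)/def2-SVP. The optimised saddle point has a bond order of 0.31 for C1-C6 at the transition state and a bond order of 0.35 for C5-C4. Along the carbons C1, C2 and C5 stand a bond order of 1.51 for C1-C2 and a bond order of 1.47 for C2-C5. Along C4, C8 and C6 stand a bond order of 1.37 for C4-C8 and a bond order of 1.55 for C8-C6.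

How far has each changing bond travelled? C1-C6 stands at 32% of its change in bond order, and C5-C4 stands at 63% of its change in bond order. Setting the two against each other gives a synchronicity of 0.67 at the transition state. The two forming and breaking bonds have made 48% of their change in bond order on average at the transition state. The blind forecast that the transition state would be central holds: the saddle point is central.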